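As drawn in `CC(C)(C)/[N:3]=[C:4](\C)[N-:2][N+:7]#[C:8]C>>CC(C)(C)[n:3]1[c:8](C)[n:7][n:2][c:4]1C`, the two atoms that are to be joined, C8 and N3, each carry one group: a methyl group on C8 and a tert-butyl group on N3. Next to N3 stands C4, which bears a second methyl group. Next to C8 stands N7, which bears no group, and N2 bears none either.

As drawn, from left to right, this step is a ring closure of an N-imidoyl nitrile imine to a 4H-1,2,4-triazole.

In the reactant `C[C:8]#[N+:7][N-:2]/[C:4](C)=[N:3]/C(C)(C)C`, the five atoms C8, N7, N2, C4 and N3 make up an open chain. C8 is joined to N7 by a triple bond. N7 has a formal positive charge and is joined to N2, which has a formal negative charge. N2 is joined to C4 by a single bond, and C4 is joined to N3 by a double bond. C8 and N3 stand at the two ends of this chain, so a ring closes when they bond. Neither of these end atoms bears a hydrogen.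

The product `C[c:4]1[n:2][n:7][c:8](C)[n:3]1C(C)(C)C` is a five-membered ring of three nitrogens and two carbons, and it has no formal charges. Read round the ring from N3, the atoms are C8, N7, N2 and C4, and C4 is bonded back to N3.

One bond forms, C8-N3, and no bond breaks. No atom leaves the molecule and none enters it. With the double bonds of the ring placed as the product is written, the remaining changes lie along the old chain. C8-N7 goes from a triple to a double bond. N2-C4 rises to a double bond. C4-N3 drops to a single bond.

The three groups keep their places throughout: the tert-butyl group stays on N3, and the methyl groups stay on C8 and C4. In the ring, then, N3 is flanked by the two carbons that bear those methyl groups.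

The structures fix which atoms are bonded at each end of the path. They give no measure of how far the new bond has come at the saddle point, and that question goes to the calculation.

How far a bond has come means the share that it has made of its change in Wiberg bond order between the path's two ends; energies are electronic, at B3LYP-D3(BJ)/def2-SVP, in the gas phase, counted from the minimum at the reactant end of the path. The step has a barrier of 3.9 kcal/mol and a reaction energy of -53.3 kcal/mol. The saddle point has C8-N3 at 2.52 Å (bond order 0.17). 10%: so far the forming bond has come at the saddle point; over 39 steps of the class, computed alike, the median is 11%, and the middle eight tenths run from 10% to 12%: this step lies at the lower edge of that span, within a point of its end. Halved at the median of their reaction energies, -50.8 kcal/mol, these steps show a median of 11% at the saddle points of the more downhill half and of 11% in the other half: within a point of each other: in this class the two halves do not part; this step is of the more downhill half. Its class beside two others computed alike, in the order of their median reaction energies; each gives that median and the median of how far the bonds have come at the saddle points: this step's own class, 39 steps: -50.8 kcal/mol, 11%; 181 steps of the kind a Diels-Alder reaction of a 2-pyrone with an alkene: -14.4 kcal/mol, 40%; 133 steps of the kind an uncatalysed transfer of two hydrogens from an alcohol to a carbonyl group: +6.0 kcal/mol, 51%. A next step of this step's class has one point to allow for around the class's median: eight of ten or more of its steps keep within that. At the more reliable ωB97M-V/def2-TZVP the median reaction energy for this step's class would be about -59 kcal/mol in place of -50.8 kcal/mol. At ωB97M-V/def2-TZVP the median reaction energy for the Diels-Alder reaction of a 2-pyrone with an alkene would be about -21 kcal/mol in place of -14.4 kcal/mol.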